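What did the forecaster think first on seeing `FC(F)(F)[C:8]([O:6][CH2:5][C:3]#[CH:4])=[CH2:9]>>FC(F)(F)[C:8](=[O:6])[CH2:9][CH:4]=[C:3]=[CH2:5]`? It thought first of the carbonyl that would appear on C8. Turning a carbon-oxygen single bond and an enol ether double bond into a carbonyl double bond should make the step strongly downhill. That drive would pull the transition state toward the reactant side. The forecaster argued that the linear alkyne must bend at C3 and C4 to close the cyclic array, and that this would make the step intrinsically harder. The forecaster reasoned that the trifluoromethyl group on C8 would withdraw electron density and reduce the push of O6 toward the breaking bond. It expected that group to add a little to the barrier as well. The forecaster judged that these effects would balance out in one estimate of the barrier. The forecaster pictured the forming carbon-carbon bond as still long and the breaking carbon-oxygen bond as clearly stretched. It reasoned that the electron-poor C8 would favour a more associative arrangement. It concluded that both bonds would stand near the middle of their changes, so the transition state should be central.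

What does the drawing settle for certain? The chain from C9 through C8, O6, C5 and C3 to C4 holds six atoms. C9-C4 is the new bond, and O6-C5 breaks. C8-O6 rises to a double bond, C9-C8 drops to a single bond, and C5-C3 rises to a double bond. C3-C4 goes from a triple to a double bond. The step drawn here, read from left to right, is a propargyl Claisen-type [3,3]-sigmatropic rearrangement to an allene.

Is there a single saddle point between the two ends? The calculation locates one with a single imaginary frequency of 526i cm-1, and along the path the bonds change in one stage.

How high is the climb, and what does a continuum medium do to it? Energies are given in electronic energy at ωB97M-V/def2-TZVP//B3LYP-D3(BJ)/def2-SVP in the gas phase, unless something else is named, and a barrier is counted from the minimum at the reactant end of the path. Going from the gas phase to the SMD (solvation model based on density) continuum model of acetonitrile at B3LYP-D3(BJ)/def2-SVP, in electronic energy, moves the barrier, counted from the reactant at its lowest located minimum, by 0.1 kcal/mol, which counts as about the same. Going from the gas phase to the SMD (solvation model based on density) continuum model of toluene at B3LYP-D3(BJ)/def2-SVP, in electronic energy, moves the barrier, counted from the reactant at its lowest located minimum, by 0.6 kcal/mol, which counts as about the same. With the saddle point and the minima on both sides kept as optimised at B3LYP-D3(BJ)/def2-SVP, the barrier in electronic energy above the minimum at the reactant end of the path in the gas phase comes to 22.5 kcal/mol at B3LYP-D3(BJ)/def2-SVP, 22.5 kcal/mol at B3LYP/6-31G(d), 20.6 kcal/mol at B3LYP-D3(BJ)/6-31G(d), 23.5 kcal/mol at PBE0-D3(BJ)/def2-SVP and 26.7 kcal/mol at ωB97M-V/def2-TZVP. The blind forecast of 30.0 kcal/mol for the barrier in electronic energy above the minimum at the reactant end of the path at ωB97M-V/def2-TZVP//B3LYP-D3(BJ)/def2-SVP in the gas phase came out 3.3 kcal/mol too high. The whole step carries a -22.9 kcal/mol reaction energy in electronic energy between the minima at the two ends of the path at ωB97M-V/def2-TZVP//B3LYP-D3(BJ)/def2-SVP in the gas phase.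

How long is the forming bond at the saddle point? The optimised structure has C9-C4 at 2.18 Å at the transition state. The forecast of 2.20 Å for C9-C4 came out 0.02 Å too long, which counts as a hit. What about the breaking bond? Its two computed distances are O6-C5 at 1.43 Å at the reactant end of the path and O6-C5 at 1.80 Å at the transition state. The forecast of 1.95 Å for O6-C5 came out 0.15 Å too long, which counts as a hit.

How far have the bonds come by then? Charges are IAO charges and bond orders are Wiberg bond orders in the IAO basis, at B3LYP-D3(BJ)/def2-SVP. Computed values for the two main bonds are a C9-C4 bond order of 0.34 at the transition state and an O6-C5 bond order of 0.52. Around C8 stand a C8-O6 bond order of 1.33 and a C9-C8 bond order of 1.49. Around C3 stand a C5-C3 bond order of 1.36 and a C3-C4 bond order of 2.45. C9-C4 has covered 34% of the way to its product bond order, and O6-C5 has covered 43% of the way to its product bond order. On average the two forming and breaking bonds stand at 39% of their change in bond order. The blind forecast that the transition state would be central does not hold: the saddle point is early.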